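What sits on the reacting atoms, as drawn? The reaction to read is `C[C:2]1=[CH:5][C:1](=O)[C@H:7]1C1CC1>>C/[C:2]([CH:5]=[C:1]=O)=[CH:7]/C1CC1`. C1 carries the carbonyl oxygen, C2 a methyl group, C5 one hydrogen, and C7 one hydrogen and a cyclopropyl group. C1-C7 breaks, C1-C5 rises to a double bond, C2-C7 rises to a double bond, and C5-C2 drops to a single bond. The step drawn here, read from left to right, is an electrocyclic ring opening of a cyclobutenone to a vinylketene.

What should such a change cost? The forecaster reasoned that the saddle point would still carry a partly broken carbon-carbon sigma bond with conjugation unfinished. It thought that the cyclopropyl group on C7 would help a little by spreading developing radical character through its bent bonds. The methyl group on C2 should matter only slightly. The forecaster concluded that the barrier should lie somewhat under that of the unsubstituted ring.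

And where should the step end? The forecaster reasoned that the relief of opening the ring would be offset by the lost sigma bond and the cumulated ketene. It expected those terms to nearly cancel. It thought that conjugation of the new C2-C7 double bond with the cyclopropyl ring and the methyl group would tip the balance, and it expected the vinylketene marginally below the reactant.

Before any height means something, the convention has to be fixed: unless something else is named, an energy here is an electronic energy at ωB97M-V/def2-TZVP on geometries from B3LYP-D3(BJ)/def2-SVP in the gas phase, and a barrier is counted from the reactant at its lowest located minimum. On that footing the calculation arrives at a barrier of 32.8 kcal/mol in electronic energy above the reactant at its lowest located minimum at ωB97M-V/def2-TZVP//B3LYP-D3(BJ)/def2-SVP in the gas phase. The blind forecast of 30.0 kcal/mol for the barrier in electronic energy above the reactant at its lowest located minimum at ωB97M-V/def2-TZVP//B3LYP-D3(BJ)/def2-SVP in the gas phase came out 2.8 kcal/mol too low.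

Is a bare electronic energy the right quantity, though? Zero-point energy is the first thing to ask about, and the calculation reports a barrier of 30.8 kcal/mol in electronic energy with zero-point energy above the reactant at its lowest located minimum at ωB97M-V/def2-TZVP//B3LYP-D3(BJ)/def2-SVP in the gas phase. Enthalpy comes next, with a barrier of 31.0 kcal/mol in enthalpy above the reactant at its lowest located minimum at ωB97M-V/def2-TZVP//B3LYP-D3(BJ)/def2-SVP in the gas phase. The free energy of activation is the difference in free energy between the saddle point and the reactant, the quantity that governs the rate of the step. The harmonic treatment yields a barrier of 30.4 kcal/mol in free energy (harmonic, 1 atm) above the reactant at its lowest located minimum at ωB97M-V/def2-TZVP//B3LYP-D3(BJ)/def2-SVP in the gas phase. Does the treatment of the low modes matter? Handling them separately yields a barrier of 30.6 kcal/mol in free energy (low modes after Grimme, 1 atm) above the reactant at its lowest located minimum at ωB97M-V/def2-TZVP//B3LYP-D3(BJ)/def2-SVP in the gas phase. Changing the standard state brings a barrier of 30.4 kcal/mol in free energy (harmonic, 1 M) above the reactant at its lowest located minimum at ωB97M-V/def2-TZVP//B3LYP-D3(BJ)/def2-SVP in the gas phase and a barrier of 30.6 kcal/mol in free energy (low modes after Grimme, 1 M) above the reactant at its lowest located minimum at ωB97M-V/def2-TZVP//B3LYP-D3(BJ)/def2-SVP in the gas phase.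

What happens when the level of theory is changed? On the geometries optimised at B3LYP-D3(BJ)/def2-SVP, the saddle point's and those of the minima on both sides, the barrier in electronic energy above the reactant at its lowest located minimum in the gas phase comes to 30.0 kcal/mol at B3LYP-D3(BJ)/def2-SVP, 32.6 kcal/mol at M06-2X/6-311+G(d,p), 33.9 kcal/mol at M06-2X/6-31G(d), 32.2 kcal/mol at M06-2X/def2-TZVP and 32.8 kcal/mol at ωB97M-V/def2-TZVP. How far does each of these sit from the starting level? Going from B3LYP-D3(BJ)/def2-SVP to M06-2X/6-31G(d)//B3LYP-D3(BJ)/def2-SVP, in electronic energy in the gas phase, raises the barrier, counted from the reactant at its lowest located minimum, by 3.9 kcal/mol. Likewise, going from B3LYP-D3(BJ)/def2-SVP to M06-2X/6-311+G(d,p)//B3LYP-D3(BJ)/def2-SVP, in electronic energy in the gas phase, raises the barrier, counted from the reactant at its lowest located minimum, by 2.6 kcal/mol. In the same way, going from B3LYP-D3(BJ)/def2-SVP to M06-2X/def2-TZVP//B3LYP-D3(BJ)/def2-SVP, in electronic energy in the gas phase, raises the barrier, counted from the reactant at its lowest located minimum, by 2.2 kcal/mol.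

What does a surrounding continuum do? Going from the gas phase to a conductor-like polarizable continuum model of acetonitrile at B3LYP-D3(BJ)/def2-SVP, in electronic energy, raises the barrier, counted from the reactant at its lowest located minimum, by 1.2 kcal/mol, and going from the gas phase to the SMD (solvation model based on density) continuum model of acetonitrile at B3LYP-D3(BJ)/def2-SVP, in electronic energy, raises the barrier, counted from the reactant at its lowest located minimum, by 1.3 kcal/mol. Going from the gas phase to a conductor-like polarizable continuum model of toluene at B3LYP-D3(BJ)/def2-SVP, in electronic energy, moves the barrier, counted from the reactant at its lowest located minimum, by 0.6 kcal/mol, which counts as about the same, and going from the gas phase to the SMD (solvation model based on density) continuum model of toluene at B3LYP-D3(BJ)/def2-SVP, in electronic energy, moves the barrier, counted from the reactant at its lowest located minimum, by 0.8 kcal/mol, which counts as about the same.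

Where does the step lead? The path ends with a reaction energy in electronic energy between the minima at the two ends of the path at ωB97M-V/def2-TZVP//B3LYP-D3(BJ)/def2-SVP in the gas phase that comes to 0.6 kcal/mol. The geometry's level has a reaction energy in electronic energy between the minima at the two ends of the path at B3LYP-D3(BJ)/def2-SVP in the gas phase that comes to -1.6 kcal/mol. A second count has a reaction energy in electronic energy between the separate, relaxed molecules of the two sides at ωB97M-V/def2-TZVP//B3LYP-D3(BJ)/def2-SVP in the gas phase that comes to 0.3 kcal/mol. The blind forecast of -1.0 kcal/mol for the reaction energy in electronic energy between the separate, relaxed molecules of the two sides at ωB97M-V/def2-TZVP//B3LYP-D3(BJ)/def2-SVP in the gas phase came out 1.3 kcal/mol too low, which counts as a hit.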